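`CC(C)[CH:5]=[N+:9]([O-])[O-].[CH2:6]=[O:7]`

Notes to self on this step, structures first. C5 carries one hydrogen and an isopropyl group, and it is double-bonded to N9. N9 has a formal plus charge and holds two oxygens, each drawn with a formal minus charge. The other molecule is tiny: C6 has two hydrogens and a double bond to O7, and nothing else. Both reacting carbons are therefore double-bonded to a heteroatom as drawn.

Drawn out, the reaction is `CC(C)[CH:5]=[N+:9]([O-])[O-].[CH2:6]=[O:7]>>CC(C)[C@@H:5]([N+:9](=O)[O-])[CH2:6][O-:7]`.

The step drawn here, read from left to right, is an addition of a nitronate to an aldehyde, the carbon-carbon step of the Henry reaction.

Now the two sides against each other. C5-C6 is the new bond. On the right, C5 has four single bonds: to its hydrogen, to the central carbon of the isopropyl group, to N9 and to C6. C5-N9 drops to a single bond, and C6-O7 drops to a single bond. O7 ends up with a formal minus charge. N9 keeps its formal plus charge, now with one double-bonded oxygen and one oxygen drawn with a formal minus charge. The system carries one net negative charge on both sides. C5 is drawn as a stereocentre on the right.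

Conventions for these notes: the level is B3LYP-D3(BJ)/ma-def2-SVP (with p functions on hydrogen) in a conductor-like polarizable continuum model of dimethyl sulfoxide and the energies are given in electronic energy, unless something else is named; a barrier is counted from the complex of the two partners; the geometries were optimised in that medium too. Bond orders are Wiberg bond orders in the IAO basis. The path has a single stage.

Still open: the place of the transition state, how far the bond change has come there, and the height of the barrier. The bond to watch along the path is C5-C6. Look at C5 and C6: at 1% of the stretch of the path in which the bonds change the electronic energy at B3LYP-D3(BJ)/ma-def2-SVP (with p functions on hydrogen) in a conductor-like polarizable continuum model of dimethyl sulfoxide is 0.3 kcal/mol above the complex of the two partners, with C5-C6 at 2.58 Å (bond order 0.12).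

Where does the transition state lie? The transition state comes at 59% of the stretch of the path in which the bonds change.

How far has the bond change come at the transition state? Judged by how far the bond change has come at the transition state, 47% (under 40% early, over 60% late), the transition state is central; the per cent of the stretch says where it lies on the way, which is another measure.

How high does the transition state stand? The calculation finds a 2.2 kcal/mol barrier in electronic energy above the complex of the two partners at B3LYP-D3(BJ)/ma-def2-SVP (with p functions on hydrogen) in a conductor-like polarizable continuum model of dimethyl sulfoxide. Right beside it stands a 4.6 kcal/mol barrier in electronic energy above the complex of the two partners at ωB97M-V/def2-TZVP//B3LYP-D3(BJ)/ma-def2-SVP (with p functions on hydrogen) in a conductor-like polarizable continuum model of dimethyl sulfoxide.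

Now C5-C6 at the transition state: at 59% of the stretch of the path in which the bonds change the electronic energy at B3LYP-D3(BJ)/ma-def2-SVP (with p functions on hydrogen) in a conductor-like polarizable continuum model of dimethyl sulfoxide is 2.2 kcal/mol above the complex of the two partners, with C5-C6 at 2.04 Å (bond order 0.44).

The point at 59% of that stretch is not the path's end: its energy stands 5.2 kcal/mol above the minimum at the product end of the path. For the whole step there is a reaction energy of -3.0 kcal/mol in electronic energy between the minima at the two ends of the path at B3LYP-D3(BJ)/ma-def2-SVP (with p functions on hydrogen) in a conductor-like polarizable continuum model of dimethyl sulfoxide.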